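Which bonds change in this aldehyde, and how high is the barrier of the step?

Let us begin with the groups on and next to the reacting atoms, as they stand in the drawing: `CC[C:3](C)([C:9]#[CH:4])[CH:2]=O>>CC[C:3](C)=[C:9]=[CH:4][CH:2]=O`. A class means here the same pattern of bonds that form, break or change their order, between the same elements; its members are steps of two public data sets, computed anew.

C3 is a quaternary carbon, and it carries four different groups: a methyl group, an ethyl group, a formyl group and an ethynyl group. The formyl carbon is C2. It bears one hydrogen and a doubly bonded oxygen, and a single bond joins it to C3. The ethynyl group consists of C9, which is bonded to C3, and the terminal carbon C4, whose only other substituent is a hydrogen. A triple bond joins C9 and C4. C2 and C4 share no bond in the reactant: going from one to the other along the drawn skeleton means passing through C3 and C9.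

Now the change itself. The formyl group leaves C3 and ends up on C4, the far end of the carbon chain C3, C9, C4. C3-C2 breaks, and C2-C4 forms. C3-C9, a single bond in the reactant, rises to a double bond. C4-C9, a triple bond in the reactant, drops to a double bond. At the saddle point, C2, C3, C9 and C4 form a ring of four atoms. The methyl and ethyl groups stay on C3, and the carbon-oxygen double bond stands on both sides of the drawing.

The product is an allene: C9 now has a double bond to each of its two neighbours, C3 bears only the methyl and ethyl groups besides that double bond, and C4 bears a hydrogen and the formyl group.

The geometries come from B3LYP-D3(BJ)/def2-SVP; the barriers, electronic energies in the gas phase, count from the minimum at the reactant end of the path. This step's barrier reads 50.7 kcal/mol at B3LYP/def2-SVP and 50.7 kcal/mol at B3LYP-D3(BJ)/def2-SVP, a move by 0.0 kcal/mol. Eight of ten of the 32 steps of its class computed alike show a move between -1.7 kcal/mol and -0.5 kcal/mol, with a median of -0.9 kcal/mol: this step lies over the upper end of that span. Add the class's median to a barrier at B3LYP/def2-SVP: in eight of ten or more of these steps the sum lay within 0.8 kcal/mol of the barrier at B3LYP-D3(BJ)/def2-SVP; on a next step of the class allow for as much. On this step itself 50.7 kcal/mol with the median added gives 49.8 kcal/mol, 0.9 kcal/mol from the 50.7 kcal/mol at B3LYP-D3(BJ)/def2-SVP: outside that allowance; with nothing added the two barriers lie 0.0 kcal/mol apart; this step is one of the 32 steps counted.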